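Which alkyne carbon ends up on which atom when `C/C(=[S+]\[O-])c1ccc(Cl)cc1` adds to `C#CC(F)(F)F`, and how high is the barrier each way?

A good way to answer is to read the drawings slowly. In `C/[C:5](c1ccc(Cl)cc1)=[S+:3]\[O-:2]` the carbon C5 carries a methyl group and a chlorophenyl ring, and a double bond ties it to S3. S3 bears the positive formal charge, and the oxygen O2 on it bears the negative one. In `FC(F)(F)[C:1]#[CH:6]` the carbon C1 carries the trifluoromethyl group, a triple bond ties it to C6, and C6 carries a hydrogen. The two ends of the chain, C5 and O2, are the atoms that reach for the alkyne, and the alkyne can offer its two carbons in two ways.

That is the fork. On the substituted carbon at oxygen path, the substituted alkyne carbon C1 lands on O2: `C/[C:5](c1ccc(Cl)cc1)=[S+:3]\[O-:2].FC(F)(F)[C:1]#[CH:6]>>C[C@:5]1(c2ccc(Cl)cc2)[S:3][O:2][C:1](C(F)(F)F)=[CH:6]1`. Here C5-C6 forms and O2-C1 forms. On the substituted carbon at carbon path, the same C1 lands on C5: `C/[C:5](c1ccc(Cl)cc1)=[S+:3]\[O-:2].FC(F)(F)[C:1]#[CH:6]>>C[C@@:5]1(c2ccc(Cl)cc2)[S:3][O:2][CH:6]=[C:1]1C(F)(F)F`. Here C5-C1 forms and O2-C6 forms. Two bonds form on each path. In both, C5-S3 drops to a single bond and C1-C6 drops to a double bond. Each product is a five-membered ring of C5, S3, O2 and the two alkyne carbons, and the rings differ in which carbon stands next to C5.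

Two pulls on the choice could be argued from these drawings alone. The forecaster reasoned that the trifluoromethyl group would polarise the alkyne and give C6 the larger lobe of the empty orbital. The forecaster expected that the filled orbital of the other molecule would be strongest at O2. Orbital matching alone should then pair O2 with C6 and C5 with C1. The forecaster argued that this pairing would bring the shielded C5 against the carbon wearing the trifluoromethyl group. The other pairing should let the small oxygen reach C1 and bring C5 to the bare C6. The forecaster judged that this penalty would outweigh the electronic advantage. The forecaster expected that the substituted carbon at oxygen path would have the lower barrier. The forecaster thought that the two effects would partly cancel and that the difference would be clear.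

Barriers are counted from the separated molecules; unless something else is named they are given in electronic energy, in the gas phase, at ωB97M-V/def2-TZVP//B3LYP-D3(BJ)/def2-SVP. The blind forecast that the substituted carbon at oxygen path would have the lower barrier does not hold: the barrier in electronic energy above the separated molecules at ωB97M-V/def2-TZVP//B3LYP-D3(BJ)/def2-SVP in the gas phase on the substituted carbon at carbon path, 17.1 kcal/mol, is lower than that on the substituted carbon at oxygen path, 19.4 kcal/mol. As for the size of the gap, the blind forecast of 3.0 kcal/mol for the gap by which the substituted carbon at oxygen path would lie below the other, both barriers taken in electronic energy above the separated molecules at ωB97M-V/def2-TZVP//B3LYP-D3(BJ)/def2-SVP in the gas phase, came out 5.3 kcal/mol too large.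

Now let us walk to each saddle point and look at the atoms that are joining. On both paths the reacting atoms form a ring of five atoms at the transition state. The bond orders are of Wiberg's kind, in the IAO basis, at B3LYP-D3(BJ)/def2-SVP.

Take the path that joins O2 to C1. The optimised structure has C5-C6 at 2.26 Å and O2-C1 at 2.07 Å at the transition state of the substituted carbon at oxygen path. In terms of bond order, C5-C6 stands at 31% of its change in bond order, and O2-C1 stands at 29% of its change in bond order.

Turn now to the path that joins O2 to C6. Here the calculation has C5-C1 at 2.40 Å and O2-C6 at 1.99 Å at the transition state of the substituted carbon at carbon path. Read the same way, C5-C1 stands at 25% of its change in bond order, and O2-C6 stands at 32% of its change in bond order.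

Set the two saddle points side by side and one shared feature appears: the transition state is early in both paths.

Now for the verdict on the two computed paths. The substituted carbon at carbon path is favoured over the substituted carbon at oxygen path, of the paths computed. Put as a gap, the barrier in electronic energy above the separated molecules at ωB97M-V/def2-TZVP//B3LYP-D3(BJ)/def2-SVP in the gas phase of the substituted carbon at oxygen path lies 2.3 kcal/mol above that of the substituted carbon at carbon path.

Each path ends in its own ring, and for those two rings the reaction energy in electronic energy between the separate, relaxed molecules of the two sides at ωB97M-V/def2-TZVP//B3LYP-D3(BJ)/def2-SVP in the gas phase on the substituted carbon at carbon path, -54.4 kcal/mol, is lower than that on the substituted carbon at oxygen path, -51.8 kcal/mol.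

One comparison of the two saddle points remains: the barrier in electronic energy above the separated molecules at B3LYP-D3(BJ)/def2-SVP in the gas phase on the substituted carbon at carbon path, 6.5 kcal/mol, is lower than that on the substituted carbon at oxygen path, 10.4 kcal/mol.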